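How far off was the forecast for this step, item by item, and in which direction?

Let us take it slowly and begin with what the forecaster had in front of it. It could see the drawn structures, the bonds that change, the level of theory and the medium by name, and what it was being asked. It could see no number from the calculation: no energy, no length, no bond order. Here is the step it was given: `CC(=O)[N:4]=[S@@:6](C(F)(F)F)[CH2:1][C:9](C)=[CH2:5]>>CC(=O)[N:4]([CH2:5][C:9](C)=[CH2:1])[S:6]C(F)(F)F`.

As drawn, from left to right, this step is a [2,3] rearrangement of an allyl sulfilimine to an N-allyl sulfenamide.

Read the left side outward from sulfur. S6 carries the trifluoromethyl group, N4 with its acetyl group, and the methylene carbon C1. C1 is joined to C9, which bears a methyl group and is drawn double to the methylene end C5. On the right side, N4 holds the acetyl group, S6 and C5, while S6 keeps the trifluoromethyl group and has lost C1. So C5-N4 forms and C1-S6 breaks. C5-C9 drops to a single bond, and C9-C1 rises to a double bond.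

Now follow the forecaster's thinking from those structures. The forecaster reasoned that the trifluoromethyl group would withdraw electron density and make sulfur an excellent leaving centre. The forecaster thought the acetyl group would delocalize the nitrogen lone pair and stabilize the product. The forecaster concluded that the barrier would be low, and that its main cost would be the loss of double-bond character between sulfur and nitrogen.

Then came the distances. The forecaster pictured the bond from carbon to sulfur as long and soft, so it should be stretched well past its equilibrium value at the saddle point. The forecaster judged the carbon-nitrogen bond to be shorter and stiffer, so it should close at a shorter distance than the one opening at sulfur. The forecaster concluded that both changing bonds would have come a comparable way, and it expected a central transition state.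

With that in mind, we can turn to the calculation and take one item at a time. The level is ωB97M-V/def2-TZVP//B3LYP-D3(BJ)/def2-SVP in the gas phase, the energies are given in electronic energy and a barrier is counted from the reactant at its lowest located minimum, unless something else is named.

Energy comes first. In the calculation the step has a barrier of 22.6 kcal/mol at ωB97M-V/def2-TZVP//B3LYP-D3(BJ)/def2-SVP in the gas phase, in electronic energy, above the reactant at its lowest located minimum.

The blind forecast of 21.0 kcal/mol for the barrier in electronic energy above the reactant at its lowest located minimum at ωB97M-V/def2-TZVP//B3LYP-D3(BJ)/def2-SVP in the gas phase turned out 1.6 kcal/mol too low, which counts as a hit.

The whole step comes with a -29.2 kcal/mol reaction energy at ωB97M-V/def2-TZVP//B3LYP-D3(BJ)/def2-SVP in the gas phase, in electronic energy, between the reactant and the product, each at its lowest located minimum.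

Now the geometry, starting at sulfur. The optimised structures begin with C1-S6 at 1.85 Å at the reactant end of the path, and next comes C1-S6 at 2.30 Å at the transition state.

The forecast of 2.42 Å for C1-S6 turned out 0.12 Å too long, which counts as a hit.

Over on the nitrogen side stands C5-N4 at 1.47 Å at the product end of the path, and next to it C5-N4 at 2.44 Å at the transition state.

The forecast of 2.22 Å for C5-N4 turned out 0.22 Å too short.

The saddle point itself has a single imaginary frequency of 235i cm-1, and the path runs in one stage. C1-S6 makes up 57% of the stretching of the two forming and breaking bonds in the imaginary mode, and C5-N4 makes up 43% of the stretching of the two forming and breaking bonds in the imaginary mode.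

That leaves the look of the transition state, so let us ask how far each bond has come. Bond orders are Wiberg bond orders in the IAO basis and charges are IAO charges, at B3LYP-D3(BJ)/def2-SVP.

The two bonds on the drawn list stand at C1-S6 with a bond order of 0.48 at the transition state and C5-N4 with a bond order of 0.20. Along the carbon chain we find C9-C1 with a bond order of 1.31 and C5-C9 with a bond order of 1.60.

The charges on the two heteroatoms are worth a look as well. Sulfur goes from 0.81 e on S6 at the reactant end of the path to 0.59 e on S6 at the transition state. Nitrogen goes from -0.68 e on N4 at the reactant end of the path to -0.59 e on N4 at the transition state.

Now put the bond orders on a common scale. C1-S6 stands at 47% of its change in bond order, while C5-N4 stands at 19% of its change in bond order. The forecaster expected the two bonds to have come a comparable way, but their progress is more uneven than that. At the transition state, C5-N4 is less advanced than C1-S6, and along the path C1-S6 changes before C5-N4. The two forming and breaking bonds have made 33% of their change in bond order on average at the transition state.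

The blind forecast that the transition state would be central does not hold: the saddle point is early.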